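`Clc1ccc([C:1]2=[CH:7][C@H:4]3O[C@@H:2]2[CH:6]=[CH:8]3)cc1`

Start with what sits at the reacting atoms. C2 and C4 are the two bridgehead carbons, and each carries one hydrogen and the bridging oxygen. C6 and C8 carry one hydrogen each. C1, the neighbour of C2, carries a para-chlorophenyl group, and C7, the neighbour of C4, carries one hydrogen. The step as drawn is `Clc1ccc([C:1]2=[CH:7][C@H:4]3O[C@@H:2]2[CH:6]=[CH:8]3)cc1>>Clc1ccc(-[c:1]2[cH:7][cH:4]o[cH:2]2)cc1.[CH:8]#[CH:6]`. As drawn, from left to right, this step is a retro-Diels-Alder loss of an alkyne from a 7-oxanorbornadiene to a furan.

What is the reactant? It is a bicyclic molecule in which three bridges join C2 and C4: the oxygen atom, the double bond C1-C7 and the double bond C6-C8. And the products? One is a furan whose ring runs C1, C7, C4, oxygen, C2, with the chlorophenyl group on C1. The other is ethyne, built from C6 and C8 with their hydrogens. Which bonds are new between atoms that were apart? None are. Two bonds are gone: C4-C8 and C2-C6 break. Inside the furan ring, C4-C7 and C1-C2 each rise to a double bond, and C1-C7 drops to a single bond. C6-C8 rises to a triple bond.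

By reaction energy is meant the difference between the separate, relaxed molecules of the two sides; the comparison is of electronic energies in the gas phase; the geometries come from B3LYP-D3(BJ)/def2-SVP and stay the same at both levels. For this step the calculation gives a reaction energy of 9.7 kcal/mol at B3LYP/def2-SVP and of 15.3 kcal/mol at B3LYP-D3(BJ)/def2-SVP, a shift of +5.6 kcal/mol. Over 242 counted steps of this class, the shift has its median at +7.0 kcal/mol; +5.5 kcal/mol to +10.2 kcal/mol holds eight of ten; this step is among those counted and lies inside that span. For a further step of this class, the estimate of the reaction energy at B3LYP-D3(BJ)/def2-SVP is the value at B3LYP/def2-SVP plus 7.0 kcal/mol, allowing 3.2 kcal/mol (how far the span above reaches from its median); what the margin covers is the shift's spread among the counted steps, not the error of either level. Worked on this step, 9.7 kcal/mol plus 7.0 kcal/mol makes 16.7 kcal/mol, against 15.3 kcal/mol at B3LYP-D3(BJ)/def2-SVP; 1.4 kcal/mol apart, inside the margin.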